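Let us start with what the forecaster could see, and what not. It had the two drawn structures, the list of bonds that change, the method and the medium. It had no number from the calculation. You have the same drawings in front of you: the reactant `C[CH:1](C)[O:8]/[CH:2]=[N:5]\[NH:3]N` and the product `C[CH:1](C)[N@@H+:3](N)/[N:5]=[CH:2]\[O-:8]`.

What do the drawings say? C1 is the central carbon of an isopropyl group and carries two methyl groups. In the reactant it is bonded to O8. O8 is bonded to C2, C2 is doubly bonded to N5, and N5 is bonded to N3, which bears a hydrogen and an amino group. In the product the isopropyl group sits on N3. That means C1-O8 breaks and C1-N3 forms. The product is drawn with a positive formal charge on N3 and a negative one on O8.

How did the forecaster get from there to a barrier? The forecaster pictured a single substitution at C1, with N3 as the nucleophile and O8 as the leaving group. It reasoned that the two methyl groups on C1 would get in the way of an in-line approach by N3. It argued that the chain linking O8 to N3 would force the nucleophile in at an angle away from the back-side line, so that the bonding at C1 should be weak on both sides. It thought that a product with separated charges, in a medium without solvent, should lie above the neutral reactant. All three points, in the forecaster's view, would push the barrier up.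

And the look of the transition state? The forecaster inferred that a step costing energy should have a late transition state, and it expected the forming bond to be the shorter of the two there.

Now to the calculation, geometry first. You begin with the bond that has to go, and the optimised reactant has C1-O8 at 1.45 Å at the reactant end of the path. At the saddle point you find C1-O8 at 2.32 Å at the transition state. For this distance, the forecast of 2.15 Å for C1-O8 is 0.17 Å shorter than the calculated value. The partner bond comes next: the same structure shows C1-N3 at 2.53 Å. The forecast of 2.05 Å for C1-N3 is 0.48 Å shorter than the calculated value. The guess that the forming bond would be shorter than the breaking bond does not hold.

How far have the two bonds come in terms of bonding? A word on definitions: the charges are IAO charges and the bond orders are of Wiberg's kind, in the IAO basis, at B3LYP-D3(BJ)/def2-SVP. The computed saddle point has a bond order of 0.28 for C1-O8 at the transition state and a bond order of 0.27 for C1-N3. Counted as progress, C1-O8 has covered 69% of the way to its product bond order, while C1-N3 has covered 29% of the way to its product bond order. Over the pair, the two forming and breaking bonds have made 49% of their change in bond order on average. As to where the saddle point lies on the path: the blind forecast that the transition state would be late does not hold: this is a central transition state.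

What does the climb cost? You need the convention before the number: barriers are counted from the minimum at the reactant end of the path; unless something else is named they are given in electronic energy, in the gas phase, at ωB97M-V/def2-TZVP//B3LYP-D3(BJ)/def2-SVP. The calculation finds a 47.3 kcal/mol barrier in electronic energy above the minimum at the reactant end of the path at ωB97M-V/def2-TZVP//B3LYP-D3(BJ)/def2-SVP in the gas phase. On that height, the blind forecast of 48.0 kcal/mol for the barrier in electronic energy above the minimum at the reactant end of the path at ωB97M-V/def2-TZVP//B3LYP-D3(BJ)/def2-SVP in the gas phase lies 0.7 kcal/mol over the calculated value and counts as a hit.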